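`C/[N+:2]([O-:9])=[N:5]/C(F)(F)F.CO[C:6]#[CH:8]`

Two new bonds have to be made, one to N5 and one to O9, and nothing has to break outright. The starting pair is `C/[N+:2]([O-:9])=[N:5]/C(F)(F)F` and `CO[C:6]#[CH:8]`. In the molecule with the two nitrogens, N2 carries a methyl group and O9, and a double bond ties it to N5, which carries the trifluoromethyl group. In the alkyne, C6 carries the methoxy group, C8 carries the hydrogen, and a triple bond joins the two carbons. N5-N2 drops to a single bond, the triple bond between C6 and C8 ends as a double bond, and O9 stays on N2. The product is a ring of five atoms: N2, N5, O9 and the two alkyne carbons.

All of that is common ground. The fork is a matter of which carbon goes to which end of the nitrogen-oxygen unit. On the substituted carbon at nitrogen path, N5-C6 forms and O9-C8 forms. That gives `CO[C:6]1=[CH:8][O:9][N:2](C)[N:5]1C(F)(F)F`, where the carbon with the methoxy group sits between N5 and C8. On the substituted carbon at oxygen path, N5-C8 forms and O9-C6 forms. That gives `CO[C:6]1=[CH:8][N:5](C(F)(F)F)[N:2](C)[O:9]1`, where the carbon with the methoxy group sits between O9 and C8.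

Three things are open. Which pairing has the smaller barrier from the shared starting pair? Which ring comes out at the lower energy? And what charge do N5 and O9 carry on the way up?

Each path runs through a transition state in which the reacting atoms form a ring of five atoms, the same five in both. The bond orders are of Wiberg's kind, in the IAO basis and the charges are IAO charges, at B3LYP-D3(BJ)/def2-SVP. How far have the new bonds come at each transition state? The transition state is early in both paths, and the two paths are about the same in the mean share of their change in bond order that the two forming bonds have made and the synchronicity, all at the transition state.

With the structures in hand, the next thing a chemist wants is the height of each pass. What follows is electronic energy at ωB97M-V/def2-TZVP on geometries from B3LYP-D3(BJ)/def2-SVP in the gas phase wherever nothing else is named, with each barrier counted from the separated molecules. For the two pairings, from the substituted carbon at nitrogen path to the substituted carbon at oxygen path the barrier in electronic energy above the separated molecules at ωB97M-V/def2-TZVP//B3LYP-D3(BJ)/def2-SVP in the gas phase goes down by 2.7 kcal/mol, from 25.9 kcal/mol to 23.2 kcal/mol. The substituted carbon at oxygen path is favoured over the substituted carbon at nitrogen path, of the paths computed. Beside these stands a second pair of barriers: the barrier in electronic energy above the separated molecules at B3LYP-D3(BJ)/def2-SVP in the gas phase on the substituted carbon at oxygen path, 16.1 kcal/mol, is lower than that on the substituted carbon at nitrogen path, 18.0 kcal/mol.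

Then come the finished rings, each with its methoxy group on C6. The reaction energy in electronic energy between the separate, relaxed molecules of the two sides at ωB97M-V/def2-TZVP//B3LYP-D3(BJ)/def2-SVP in the gas phase on the substituted carbon at nitrogen path, -43.9 kcal/mol, is higher than that on the substituted carbon at oxygen path, -49.7 kcal/mol.

Now set the transition states side by side, beginning with N5, the atom that carries the trifluoromethyl group. The charge on N5 at the transition state of the substituted carbon at oxygen path, -0.25 e, is more positive than that at the transition state of the substituted carbon at nitrogen path, -0.31 e. The alkyne carbons deserve a look as well, with C6 bearing the methoxy group and C8 the hydrogen in both structures. On the substituted carbon at nitrogen path, the optimised structure has 0.14 e on C6 at the transition state of the substituted carbon at nitrogen path and -0.21 e on C8. The substituted carbon at oxygen path has -0.30 e on C8 at the transition state of the substituted carbon at oxygen path and 0.21 e on C6. O9 comes next, the atom that joins C8 on one path and C6 on the other. The charge on O9 at the transition state of the substituted carbon at nitrogen path, -0.33 e, is more positive than that at the transition state of the substituted carbon at oxygen path, -0.41 e. Does the charge on O9 at the transition state go along with the barrier?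

In this pair the lower barrier in electronic energy above the separated molecules at ωB97M-V/def2-TZVP//B3LYP-D3(BJ)/def2-SVP in the gas phase goes with the more negative charge on O9 at the transition state.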